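Here is the molecule you asked about, with your question of how much energy it takes to turn its amide: `[CH2:6]([CH3:2])[N:7]([C:5]([C@@H]1C(=C(Oc2c1cc(cc2)-c1ccccc1)N)C(=O)OCC)=[O:4])[CH2:1][CH3:3]`. Begin at the ethyl ester. Its carbonyl carbon sits on a ring alkene carbon, whose partner carries the amino group and the ring oxygen. That oxygen leads into a fused benzene ring bearing a phenyl group, and the fused ring leads back to a tetrahedral ring carbon holding a hydrogen. From that carbon hangs C5, with its carbonyl oxygen O4, and C5 bonds to N7, which carries the ethyl groups through C6 and C1. The moving part is C5-N7. The step is a turn about the bond from carbon to nitrogen in a tertiary amide.

The forecaster began with the nitrogen lone pair, which delocalised into the carbonyl at C5 and gave C5-N7 partial double-bond character that the turn had to break, at a saddle with the ethyl groups roughly perpendicular to the amide plane. With nothing around the gas-phase molecule to support its polar planar form, the forecaster pictured a sizeable climb for a simple dialkyl amide. The forecaster then noticed the tetrahedral ring carbon on C5, hemmed in by the ester-bearing alkene and the fused aryl ring, and judged that the ethyl group on C1, opposite O4, pressed against it at the start. Twisting relieved that clash, which raised the minimum more than the saddle, and the forecaster trimmed the barrier accordingly. The amino group was tied up with the ester carbonyl and received no special role. The motion merely swapped chemically identical ethyl groups, and the forecaster took the end to be the same conformer with labels exchanged, with almost no energy difference from the start. At the saddle, the forecaster pictured the lost conjugation stretching C5-N7 to a nearly single-bond value.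

Now to the calculation. Behind geometries and energies stands OrbMol v2, which is a neural network potential. Track the oxygen first. The side of O4 is held by C6 in the first minimum and by C1 in the second minimum. In the first minimum the dihedral angle O4-C5-N7-C6 is about 5°, at the transition state 62°, in the second minimum about -165°. The torsion O4-C5-N7-C1 moves from about -165° through -65° in the transition structure to about 5°. At the saddle point C6 and C1 straddle the carbonyl plane and lean toward O4. C5-N7 moves from 1.36 Å through 1.44 Å at the transition state to 1.36 Å. For the axis at the saddle point the forecast was 1.45 Å, 0.01 Å too long. The total of the bond angles around N7 goes from 359° in the first minimum to about 335° at the saddle and to 359° in the second minimum. Then come the ethyl arms. N7-C6 turns as well on the way: the dihedral angle C5-N7-C6-C2 passes from about 75° through 126° at the saddle point to about 70°. The group joined through N7-C1 turns as well: the dihedral angle C5-N7-C1-C3 runs from about -115° through -165° at the transition state to about -90°. The potential stands in for ωB97M-V in def2-TZVPD. At the saddle point C5-O4 comes to 1.20 Å; it is 1.22 Å in the first minimum and 1.23 Å in the second minimum. Barriers start from the starting minimum, in gas-phase electronic energy. The turn takes a climb of 15.3 kcal/mol to the saddle point. One starting conformer underlies the barrier. For the barrier the guess came to 15.0 kcal/mol, 0.3 kcal/mol too low. The end lies 3.1 kcal/mol above the start. From the far side the molecule meets a barrier of 12.2 kcal/mol for the way back. The forecast of 0.0 kcal/mol for end minus start was 3.1 kcal/mol too low. Just one of the two paths over the top was computed.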